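How far along its path does the saddle point of this ketene and aldehyde step lie, and where does that place it among steps of its kind?

Good question, and the place to begin is the drawing, with the groups that sit on and next to the reacting atoms: `C[CH:5]=[C:3]=O.CC(C)(C)[CH:2]=[O:6]>>CC(C)(C)[C@@H:2]1[C@@H:5](C)[C:3](=O)[O:6]1`. The step drawn here, read from left to right, is a [2+2] cycloaddition of a ketene with a carbonyl compound to a beta-lactone.

Take the left-hand molecule, `C[CH:5]=[C:3]=O`, which is methylketene. Its chain runs from a methyl group to C5, from C5 to C3, and from C3 to a terminal oxygen. So C5 carries the methyl group and one hydrogen, and it is doubly bonded to C3. C3 is the central carbon of the ketene: its only neighbours are C5 and that terminal oxygen, with a double bond to each.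

Now the second molecule, `CC(C)(C)[CH:2]=[O:6]`, which is pivalaldehyde. C2 is its aldehyde carbon, and it carries one hydrogen and a tert-butyl group. The carbon next to C2 therefore holds three methyl groups and no hydrogen. O6 is the aldehyde oxygen, doubly bonded to C2 and bearing nothing else.

Next, compare the two sides atom by atom. On the right stands `C[C@H:5]1[C:3](=O)[O:6][C@@H:2]1C(C)(C)C`. C5-C2 forms, joining the methyl-bearing carbon of the ketene to the aldehyde carbon. C3-O6 forms, joining the central carbon of the ketene to the aldehyde oxygen. Those are the two bonds that form. C5-C3 drops to a single bond, and C2-O6 drops to a single bond. The terminal oxygen stays on C3 as the carbonyl oxygen of the product.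

Walk round the product from C2 to C5, on to C3, on to O6 and back to C2: that is a four-membered ring. The methyl group on C5 and the tert-butyl group on C2 stand on neighbouring ring atoms, and each of these two carbons keeps its one hydrogen. Both carbons are stereocentres as drawn.

The calculation followed a path from the saddle point down to both ends, and your question is where on that path the saddle point stands.

How far a bond has come means the share that it has made of its change in Wiberg bond order between the path's two ends; energies are electronic, at B3LYP-D3(BJ)/def2-SVP, in the gas phase, counted from the complex of the two partners. The barrier comes to 24.5 kcal/mol, the reaction energy to -27.7 kcal/mol. The saddle point has C5-C2 at 2.41 Å (bond order 0.30) and C3-O6 at 1.69 Å (bond order 0.53). The 342 steps of its class, computed alike, have a median of 34% for how far the two forming bonds have come at the saddle point, and eight of ten lie between 29% and 41%; here it is 40% on the mean: this step lies at the upper edge of that span. Cut in two at their median reaction energy, -30.7 kcal/mol, these steps part so: the more downhill half has its saddle points at a median of 32%, the other half at 36%: in this class the two halves do not part clearly; this step is of the less downhill half. Beside two other classes computed alike, from the most downhill on, each with its median reaction energy and the median of how far the bonds have come at its saddle points: 222 steps of the kind a diimide reduction of an alkene: -71.4 kcal/mol, 21%; this step's own class, 342 steps: -30.7 kcal/mol, 34%; 632 steps of the kind an electrocyclic ring opening of a cyclobutenone to a vinylketene: -1.5 kcal/mol, 59%.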